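What could the forecaster see, and what not? It could see the two structures, the bonds that change, the level and the medium; it could see no number of the calculation. The step as drawn was this: `CO[C:5](=O)[C@:6]1(C)[CH:4]=[CH:2][C:1](c2ccc(Cl)cc2)=[CH:7]1>>CO[C:5](=O)[C@@H:7]1[C:6](C)=[CH:4][CH:2]=[C:1]1c1ccc(Cl)cc1`.

What does the drawing hold? The reactant has a five-membered ring of C6, C4, C2, C1 and C7. C6 is the saturated ring carbon: it bears a methyl group and the ester group, whose carbonyl carbon is C5. The ring's double bonds are C2-C4 and C7-C1, and C1 carries the chlorophenyl group. In the product the ester group stands on C7, the ring neighbour of C6, and the methyl group stays on C6. So C5-C6 breaks and C5-C7 forms. C6-C4 rises to a double bond and C2-C4 drops to a single bond; C1-C2 rises to a double bond and C7-C1 drops to a single bond. The two ring double bonds thus shift by one position around the ring.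

As drawn, from left to right, this step is a [1,5]-sigmatropic shift of an acyl group around a cyclopentadiene ring.

What barrier did the structures suggest? The forecaster pictured one concerted move, with C5 bridging C6 and C7 at the transition state. The forecaster reasoned that a group with a carbonyl should migrate well, since the empty pi orbital of that carbonyl could accept density from the ring during the bridging. It concluded that the ester group would move with a barrier below that of a methyl group and above that of a hydrogen, and it guessed one definite figure.

What shape should the transition state have? The forecaster judged the two sides closely related dienes, and it expected a central transition state. It expected C5-C6 and C5-C7 to be stretched to nearly equal lengths there. It expected C5-C6 to be very slightly the longer, since the product should be a little the more stable, but this reasoning runs Hammond's postulate backwards: a more stable product points to an earlier transition state, with the breaking bond less stretched.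

How long are the two bonds in the calculation? The path opens with C5-C6 measuring 1.53 Å at the reactant end of the path. The saddle point shows C5-C6 measuring 1.87 Å at the transition state. The forecast of 2.22 Å for C5-C6 was 0.35 Å too long. On the forming side, the optimised structure has C5-C7 measuring 1.87 Å. The forecast of 2.18 Å for C5-C7 was 0.31 Å too long. The path closes with C5-C7 measuring 1.52 Å at the product end of the path. Set side by side, C5-C7 at the transition state, 1.87 Å, and C5-C6, 1.87 Å, are about the same.

How far have the two bonds come? By bond order is meant the Wiberg bond order in the IAO basis, by charge the IAO charge, at B3LYP-D3(BJ)/def2-SVP. The saddle point carries a bond order of 0.45 for C5-C6 at the transition state and a bond order of 0.44 for C5-C7. C5-C6 has covered 51% of the way to its product bond order, and C5-C7 has covered 46% of the way to its product bond order. On average the two forming and breaking bonds stand at 49% of their change in bond order. The blind forecast that the transition state would be central holds: this is a central transition state.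

What of the ring bonds? Around the ring, the computed structure carries a bond order of 1.28 for C6-C4 at the transition state and a bond order of 1.34 for C1-C2. Beside them stand a bond order of 1.31 for C7-C1 and a bond order of 1.49 for C2-C4.

What remains is the energy. The path has a single stage. Unless something else is named, an energy here is an electronic energy at ωB97M-V/def2-TZVP on geometries from B3LYP-D3(BJ)/def2-SVP in the gas phase, and a barrier is counted from the reactant at its lowest located minimum. The two ends of the step lie apart by a reaction energy of -4.6 kcal/mol in electronic energy between the separate, relaxed molecules of the two sides at ωB97M-V/def2-TZVP//B3LYP-D3(BJ)/def2-SVP in the gas phase. For the climb, the computed profile has a barrier in electronic energy above the reactant at its lowest located minimum at ωB97M-V/def2-TZVP//B3LYP-D3(BJ)/def2-SVP in the gas phase that comes to 29.6 kcal/mol. The blind forecast of 26.0 kcal/mol for the barrier in electronic energy above the reactant at its lowest located minimum at ωB97M-V/def2-TZVP//B3LYP-D3(BJ)/def2-SVP in the gas phase was 3.6 kcal/mol too low.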